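Shown `Fc1ccc([C:5]#[N+:6][CH2-:7])cc1.COB(OC)[C:4]#[CH:1]>>COB(OC)[C:4]1=[CH:1][C:5](c2ccc(F)cc2)=[N:6][CH2:7]1`, the forecaster thought of one of the most energetic dipoles meeting an alkyne. The step drawn here, read from left to right, is a 1,3-dipolar cycloaddition of a nitrile ylide to an alkyne. Partner A is `[CH2-:7][N+:6]#[C:5]c1ccc(F)cc1`, which bears C5, N6 and C7, and partner B is `[CH:1]#[C:4]B(OC)OC`, which bears C1 and C4.

Before anything can be judged, what has to be known? First, what is bonded to what. C5 carries the fluorophenyl ring and is bonded to N6, and N6 is bonded to the methylene end C7, which bears a formal negative charge. In the alkyne, C1 is the terminal carbon and C4 bears the boron with its two methoxy groups. Next, which bonds must form. Two bonds form, C5-C1 and C7-C4. The product holds a five-membered ring.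

How hard should that closure be? The forecaster reasoned that the gap between this dipole and the frontier orbitals of the alkyne should be very small. It reasoned that the vacant orbital on boron would bring the empty alkyne orbital down further. The main interaction should then be between the filled dipole orbital and that empty orbital; the forecaster took the filled one to be concentrated on C7, probably wrongly, as in such a nitrile ylide it is usually larger on C5. The forecaster inferred a strongly exothermic step with a low barrier.

And the two forming bonds: how long should each be at the transition state? C7 was thought to be the nucleophilic terminus, probably wrongly, as in such a nitrile ylide that is usually C5. From that doubtful premise the forecaster reasoned that C5 would be the less nucleophilic end; it also reasoned that the boron would polarise C4, a mistaken choice, as a π-accepting boron makes the far carbon, C1, the electrophilic one. On the forecaster's premises, C7-C4 should then be the shorter bond at the transition state, and C5-C1 should be the longer one. The forecaster concluded that the transition state should be early, since the step should release much energy over a small barrier.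

Now to the calculation, one question at a time. How many stages does the path have? The path has a single stage. The saddle point on it carries a single imaginary frequency of 243i cm-1.

How high is that pass? Barriers are counted from the separated molecules; unless something else is named they are given in electronic energy, in the gas phase, at ωB97M-V/def2-TZVP//B3LYP-D3(BJ)/def2-SVP. In the calculation, keeping the structures of the saddle point and of the minima on both sides as B3LYP-D3(BJ)/def2-SVP gave them, the barrier in electronic energy above the separated molecules in the gas phase is 3.0 kcal/mol at M06-2X/6-311+G(d,p), 3.5 kcal/mol at M06-2X/def2-TZVP, 4.1 kcal/mol at ωB97X-D/def2-TZVP and 3.4 kcal/mol at ωB97M-V/def2-TZVP. The blind forecast of 7.0 kcal/mol for the barrier in electronic energy above the separated molecules at ωB97M-V/def2-TZVP//B3LYP-D3(BJ)/def2-SVP in the gas phase was 3.6 kcal/mol too high.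

What lies at the far end of the path? Between the two sides stands a -91.5 kcal/mol reaction energy in electronic energy between the separate, relaxed molecules of the two sides at ωB97M-V/def2-TZVP//B3LYP-D3(BJ)/def2-SVP in the gas phase.

Which pair of frontier orbitals has the narrower gap? On that question, the gap from the HOMO of partner B to the LUMO of partner A at B3LYP-D3(BJ)/def2-SVP, 6.1 eV, is larger than the gap from the HOMO of partner A to the LUMO of partner B at B3LYP-D3(BJ)/def2-SVP, 5.1 eV.

Does charge pass from one partner to the other on the way to the saddle point, and how much? The charges are IAO charges and the bond orders are of Wiberg's kind, in the IAO basis, at B3LYP-D3(BJ)/def2-SVP. Partner A has given up 0.18 e of charge at the transition state, and partner B has taken up 0.18 e of charge at the transition state. At one terminus of the dipole the path runs from C5 with a charge of -0.07 e at the reactant end of the path to C5 with a charge of 0.05 e at the transition state. At the other it runs from C7 with a charge of -0.29 e at the reactant end of the path to C7 with a charge of -0.24 e at the transition state.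

What does it cost each partner to take on its shape at the saddle point? Here the electronic distortion energy of partner B at B3LYP-D3(BJ)/def2-SVP in the gas phase, 4.2 kcal/mol, is smaller than that of partner A, 7.5 kcal/mol. Against that cost stands an electronic interaction energy of -12.1 kcal/mol between the two distorted partners at the transition state at B3LYP-D3(BJ)/def2-SVP in the gas phase.

Now the geometry itself. How long is each new bond at the top of the pass? The optimised structure has C5-C1 measuring 2.32 Å at the transition state. The forecast of 2.55 Å for C5-C1 was 0.23 Å too long. The other new bond comes in with C7-C4 measuring 2.75 Å. The forecast of 2.20 Å for C7-C4 was 0.55 Å too short. For scale, the finished ring has C5-C1 measuring 1.48 Å at the product end of the path and C7-C4 measuring 1.51 Å.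

Lengths alone leave one question open, so what do the bond orders say? At the saddle point, the bond order of C5-C1 at the transition state, 0.25, is larger than that of C7-C4, 0.13. Beside them stand C1-C4 with a bond order of 2.61 at the transition state and C7-N6 with a bond order of 1.50. How far have the forming bonds come along their way? C5-C1 stands at 21% of its change in bond order, and C7-C4 stands at 12% of its change in bond order. The two forming bonds have made 17% of their change in bond order on average. The blind forecast that the transition state would be early holds: the saddle point is early.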